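`C[C:1]1=[C:8](c2cccnc2)[CH2:4][O:2][S@@:9](=O)[CH2:3]1>>C[C:1]([C:8](c1cccnc1)=[CH2:4])=[CH2:3].O=[S:9]=[O:2]`

`COC(=O)[C:8]1=[C:1](C)[CH2:3][S@@:9](=O)[O:2][CH2:4]1>>COC(=O)[C:8]([C:1](C)=[CH2:3])=[CH2:4].O=[S:9]=[O:2]`

The two reactions drawn here belong to one class: read from left to right, each is a retro-hetero-Diels-Alder loss of sulfur dioxide from a sultine to a diene.

Same in both: the reactant is a six-membered sultine ring running C1, C8, C4, O2, S9, C3 and back to C1, with a double bond between C1 and C8, a methyl on C1, and another oxygen on S9 outside the ring. C3 and C4 are the two ring methylenes, C3 bonded to S9 and C4 to O2. Two bonds break, C3-S9 and C4-O2, in the same step, and no new bond joins atoms that were apart. C3-C1 rises to a double bond, C8-C4 rises to a double bond, O2-S9 rises to a double bond, and C1-C8 drops to a single bond. The one change sits on C8: the 3-pyridyl member has a pyridine ring there, and the methoxycarbonyl member has the methoxycarbonyl group, joined through its carbonyl carbon. C8 is a ring carbon of the double bond, and neither breaking bond touches it; it is the direct neighbour of C4, which gives up O2. Products for both: sulfur dioxide, made of S9 with its two oxygens, and a diene with methylene ends at C3 and C4, the methyl on C1 and the varied group on C8.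

The barriers are given in electronic energy, in the gas phase; the energies at both levels rest on the geometries optimised at B3LYP-D3(BJ)/def2-SVP; no lower barrier is named where the two lie within 1.0 kcal/mol; either member's barrier starts from the reactant at its lowest located minimum.

The barriers at M06-2X/def2-TZVP are 23.7 kcal/mol for the 3-pyridyl member and 21.2 kcal/mol for the methoxycarbonyl member: the two lie 2.5 kcal/mol apart, and the methoxycarbonyl member has the lower barrier.

The 3-pyridyl member's barrier stands at 22.7 kcal/mol and the methoxycarbonyl member's at 20.9 kcal/mol at ωB97M-V/def2-TZVP; the methoxycarbonyl member's is the lower by 1.8 kcal/mol.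

The barriers move by -1.0 kcal/mol for the 3-pyridyl member and by -0.3 kcal/mol for the methoxycarbonyl member between M06-2X/def2-TZVP and ωB97M-V/def2-TZVP; the gap, the methoxycarbonyl member's barrier less the 3-pyridyl member's, goes from -2.5 kcal/mol to -1.8 kcal/mol: a move of 0.7 kcal/mol.

Across 289 counted pairs of 249 reactions in this class, barriers move by 0.4 kcal/mol in the median, gaps by 0.2 kcal/mol, each taken without its sign; in eight of ten pairs the gap moves by 0.5 kcal/mol at most; 155 of the pairs have a gap that is called at M06-2X/def2-TZVP: at ωB97M-V/def2-TZVP the order is kept in 143 of these, turned round in none and too close to call in 12; this pair is one of those counted.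

When a further pair of the class is taken up, carry the gap over from M06-2X/def2-TZVP to ωB97M-V/def2-TZVP unchanged and allow 0.5 kcal/mol, which covers eight cases of ten; the barriers themselves move at least twice as far: 0.4 kcal/mol in the median against 0.2 kcal/mol; none of these numbers says how accurate either level is.

For this pair the gap's move is 0.7 kcal/mol: beyond the 0.5 kcal/mol that covers eight cases of ten; the methoxycarbonyl member has the lower barrier at M06-2X/def2-TZVP and at ωB97M-V/def2-TZVP alike: the order holds.

How often such an estimate holds was counted on some computed cases of the class; for further cases it may hold less often.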